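`C[N+:8]([B-:6](F)(F)[CH2:4][C:2](c1cccnc1)=[CH2:9])=[CH2:7]`

Which bonds change in this step, and how high is its barrier? Start with the ring in which the bonds change: at the saddle point the reacting atoms form a ring of six, a boat, and its atoms are C2, C4, B6, N8, C7 and C9 of the reaction as drawn: `C[N+:8]([B-:6](F)(F)[CH2:4][C:2](c1cccnc1)=[CH2:9])=[CH2:7]>>C[N:8]([B:6](F)F)[CH2:7][CH2:9][C:2](c1cccnc1)=[CH2:4]`. As drawn, from left to right, this step is a transfer of the allyl group from boron to the imine carbon within the adduct of an allylborane with an imine, over a ring of six, giving an aminoborane.

Take the reactant atom by atom. B6 bears two fluorines and a formal negative charge, and it is bonded to N8 and to the methylene carbon C4. N8 bears a formal positive charge and a methyl group, and it is joined to the methylene carbon C7 by a double bond. C4 is bonded to C2, and C2 bears a pyridine ring, attached at the carbon meta to the ring nitrogen, and a double bond to the terminal methylene carbon C9.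

The two carbons of the new bond are C9, the alkene end of the allyl group, and C7, the imine carbon: C9-C7 forms. At the other end of the allyl group, C4-B6 breaks. Within the allyl group, C2-C4 rises to a double bond and C9-C2 drops to a single bond. On the imine side, N8-C7 drops to a single bond. In the product, C7 and C9 are two methylene carbons in a chain from N8 to C2, C4 is a terminal methylene carbon double-bonded to C2, B6 has three bonds, to its two fluorines and N8, and both B6 and N8 are formally neutral.

In this class one molecule passes through the saddle point; level, geometries and harmonic frequencies: B3LYP-D3(BJ)/def2-SVP; an ideal gas, 298.15 K, 1 atm; barriers count from the reactant at its lowest located minimum. A free energy of activation holds more than the electronic barrier: the changes in zero-point energy and thermal enthalpy, and the entropy change times minus the temperature. This step's barrier: 13.1 kcal/mol in electronic energy, 14.2 kcal/mol in free energy; the correction is +1.1 kcal/mol. One molecule keeps its translation and nearly all its rotation: the entropy term alone comes to +1.7 kcal/mol. A median correction of +1.6 kcal/mol comes from 192 counted steps of the class; the range +1.0 kcal/mol to +2.4 kcal/mol covers four of five; the step told here lies inside that range. For a further step of the class: its electronic barrier plus 1.6 kcal/mol, margin 0.8 kcal/mol: enough in at least four of five counted steps. Here: 14.7 kcal/mol by the sum, 14.2 kcal/mol by the calculation: 0.5 kcal/mol apart, inside the margin.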